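What sits on the atoms that react in `C/[C:4]([CH:3]=[CH2:2])=[CH:8]\COC/[CH:9]=[CH:5]/C(F)(F)F>>C[C:4]1=[CH:3][CH2:2][C@@H:5](C(F)(F)F)[C@@H:9]2COC[C@H:8]12`? Start at C2, a bare methylene end that carries two hydrogens and nothing else. Its neighbour C3 carries one hydrogen. C4 is the substituted atom of the pair in the middle: it carries a methyl group. C8 carries one hydrogen and the start of a chain. Follow that chain and you pass a methylene, an oxygen and a second methylene, and then you arrive at C9, which carries one hydrogen as well. C5, the partner of C9, carries one hydrogen and the trifluoromethyl group. What do you have, then? One open-chain ether, with a diene running through C2, C3, C4 and C8 at one end of the chain and a separate carbon-carbon double bond, C5-C9, at the other.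

As drawn, from left to right, this step is an intramolecular Diels-Alder reaction.

Which bonds change? Compare the two sides and look for the new connections. C2-C5 forms, joining the methylene end to the carbon with the trifluoromethyl group. C8-C9 forms, joining the two carbons that carry the chain. Those are the two new bonds, and none is lost outright: every other change is one of bond order. C2-C3 drops to a single bond. C4-C8 drops to a single bond. C5-C9 drops to a single bond. C3-C4 rises to a double bond, and it is the one double bond left in the product, with the methyl group still on C4.

What does the product look like? You now have two rings that share the new bond C8-C9. One is a six-membered ring of carbon atoms: C2, C3, C4, C8, C9 and C5. The other is five-membered, closed by C8, C9 and the chain, with the oxygen in it. The chain itself keeps its methylene, oxygen, methylene sequence. The trifluoromethyl group stays on C5. And C5, C8 and C9 each carry one hydrogen in the product, each drawn as a stereocentre.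

How far a bond has come means the share that it has made of its change in Wiberg bond order between the path's two ends; energies are electronic, at B3LYP-D3(BJ)/def2-SVP, in the gas phase, counted from the minimum at the reactant end of the path. The barrier comes to 15.6 kcal/mol, the reaction energy to -44.3 kcal/mol. The saddle point in numbers: C2-C5 2.37 Å (bond order 0.30) and C8-C9 2.21 Å (bond order 0.33). The 166 steps of its class, computed alike, have a median of 35% for how far the two forming bonds have come at the saddle point, and eight of ten lie between 33% and 38%; here it is 32% on the mean: this step lies at the lower edge of that span, within a point of its end. These steps split at their median reaction energy, -36.3 kcal/mol: the more downhill half has its saddle points at a median of 34%, the other half at 37%: in this class the bonds have come less far at the saddle points of the more downhill steps; this step is of the more downhill half. Three classes computed alike, in the order of their median reaction energies, each with that median and with the median of how far the bonds have come at its saddle points: this step's class, 166 steps: -36.3 kcal/mol, 35%; a 6 pi electrocyclic ring closure, 174 steps: -22.7 kcal/mol, 40%; a cheletropic loss of carbon monoxide from a cyclic ketone to a diene, 333 steps: +28.4 kcal/mol, 58%. Within 3 points of the median of this step's class: there lie eight of ten or more of its steps, and so much a next step of the class has to allow for; less far the more downhill that next step is.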